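Which bonds have to be made and broken in `CC(=O)[N-:8][N+:9](C)=[CH2:3].C[C:7](C#N)=[CH2:4]>>CC(=O)[N:8]1[N:9](C)[CH2:3][C@@:7](C)(C#N)[CH2:4]1`? C3-C7 and N8-C4 form. Nothing leaves either molecule: C3-N9 drops to a single bond, and C7-C4 drops to a single bond.

As drawn, from left to right, this step is a 1,3-dipolar cycloaddition of an azomethine imine to an alkene.

What does the first molecule bring? The azomethine imine `CC(=O)[N-:8][N+:9](C)=[CH2:3]` is a chain of three atoms: C3, N9 and N8. C3 is a methylene end, doubly bonded to N9. N9 bears the formal positive charge and a methyl group. N8 bears the formal negative charge and an acetyl group, whose carbonyl carbon is bonded directly to N8.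

What does the second molecule bring? The alkene `C[C:7](C#N)=[CH2:4]` has two different ends. C4 is a methylene end with two hydrogens. C7 bears a methyl group and a cyano group, and it carries no hydrogen.

Which end meets which? As drawn, the methylene end C3 meets the doubly substituted C7, and the acetylated N8 meets the methylene end C4. N9, the middle atom of the chain, takes no new bond. The acetyl group, the cyano group and the methyl groups on N9 and C7 pass through the step unchanged.

What is new in the product? `CC(=O)[N:8]1[N:9](C)[CH2:3][C@@:7](C)(C#N)[CH2:4]1` holds a saturated ring of five atoms, closed through N8, N9, C3, C7 and C4, and both formal charges are gone. C7 is now a stereocentre with four carbon neighbours.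

What shape does the transition state take? It is the exo one.

Gas phase, electronic energies, barriers from the separated molecules; the geometries come from B3LYP-D3(BJ)/def2-SVP. Between B3LYP-D3(BJ)/def2-SVP and ωB97M-V/def2-TZVP this step's barrier moves by +5.5 kcal/mol: from 5.2 kcal/mol to 10.7 kcal/mol. That move has a median of +5.7 kcal/mol in its class (95 steps computed alike) and runs from +5.0 kcal/mol to +7.1 kcal/mol in eight of ten: this step lies inside that span. In eight of ten or more of these steps the class's median, added to the barrier at B3LYP-D3(BJ)/def2-SVP, gave the barrier at ωB97M-V/def2-TZVP to within 1.4 kcal/mol: on a next step of the class computed alike allow for that much. For this step too the sum came within the allowance: 10.9 kcal/mol, 0.2 kcal/mol from its barrier at ωB97M-V/def2-TZVP; taken as it is, the barrier at B3LYP-D3(BJ)/def2-SVP misses that at ωB97M-V/def2-TZVP by 5.5 kcal/mol; this step is itself among the 95 steps counted.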